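`CO[C:6]1=[N:9][C@@H:3](c2ccc(C#N)cc2)[CH2:4]1`

Which bonds among C3, C4, C6 and N9 have to be made and broken in `CO[C:6]1=[N:9][C@@H:3](c2ccc(C#N)cc2)[CH2:4]1>>CO[C:6](/[N:9]=[CH:3]\c1ccc(C#N)cc1)=[CH2:4]`?

The step drawn here, read from left to right, is a four-electron ring opening of a 1-azetine.

What is the starting molecule? The reactant `CO[C:6]1=[N:9][C@@H:3](c2ccc(C#N)cc2)[CH2:4]1` is a four-membered ring of one nitrogen and three carbons. C6 carries a methoxy group and is double-bonded to N9. N9 bears no hydrogen and is single-bonded to C3. C3 is a stereocentre that carries one hydrogen and a para-cyanophenyl group. C4 is a methylene carbon, single-bonded to both C3 and C6, and it closes the ring.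

Which bond is lost? C4-C3 breaks. It is the one bond that breaks, and it is a ring bond, so the ring opens. No bond forms between two atoms that the reactant leaves unbonded.

What happens to the other three ring bonds? C4-C6 rises to a double bond. N9-C3 rises to a double bond. C6-N9 drops to a single bond. Each of the three still links the same two atoms as in the reactant; what changes is its order.

What is new in the product? The structure `CO[C:6](/[N:9]=[CH:3]\c1ccc(C#N)cc1)=[CH2:4]` is an open chain with two double bonds, C4-C6 and N9-C3, on either side of N9 and C6. One end of the chain is the methylene at C4, the other is the para-cyanophenyl group at C3, and C3 is no longer a stereocentre.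

What stays untouched? No hydrogen changes its atom: C4 keeps two and C3 keeps one. The methoxy group on C6 and the para-cyanophenyl group on C3 keep all their bonds.

Counted from the reactant at its lowest located minimum; in this class one molecule passes through the saddle point; all at B3LYP-D3(BJ)/def2-SVP in the gas phase, the geometries and harmonic frequencies too. The energy that vibrations keep at absolute zero, the zero-point energy, differs between starting point and saddle point: that difference is added. This reaction's barrier: 36.5 kcal/mol in electronic energy, 34.5 kcal/mol with zero-point energy; the correction is -2.0 kcal/mol. Four in five of 329 counted reactions of the class show a correction from -2.1 kcal/mol to -1.5 kcal/mol, median -1.8 kcal/mol. Among these reactions a correction of -1.8 kcal/mol brought the electronic barrier to the one with zero-point energy, within a margin of 0.3 kcal/mol, in at least four cases in five. For this reaction the median correction gives 34.7 kcal/mol, the computed barrier 34.5 kcal/mol: a gap of 0.2 kcal/mol, inside the margin.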